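Two bonds have to break in `CCC(=O)[C:4]1=[CH:6][CH2:5][C:1](=O)[O:9][C@@H:2]1C>>CCC(=O)/[C:4]([CH:6]=[CH2:5])=[CH:2]\C.O=[C:1]=[O:9]`: C5-C1 and C2-O9. Nothing has to be made between atoms that start apart; the rest of the work is a change of bond order among atoms that are already joined.

Take the reactant as drawn. It is a lactone with a six-membered ring. C1 is the carbonyl carbon of the ring ester, bonded to O9 and to C5. O9 is also bonded to C2, which carries a methyl group and one hydrogen and is a stereocentre as drawn. C2 is bonded to C4, which carries the propanoyl side chain and is double bonded to C6. C6 carries one hydrogen and is bonded to C5, the ring methylene.

Now go round the ring. C5-C1 breaks, which frees the ring methylene from the carbonyl carbon. C2-O9 breaks, which frees the ring oxygen from the carbon with the methyl group. O9-C1 rises to a double bond, and C1 leaves with both its oxygens as carbon dioxide. C5-C6 rises to a double bond, which makes C5 a methylene end. C4-C2 rises to a double bond, and C2 stops being a stereocentre and becomes an alkene carbon, still with its methyl group. C6-C4 drops to a single bond.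

What stays behind is an open chain: a diene with the propanoyl side chain on C4, and the C4-C2 double bond is drawn with a fixed geometry. The ketone carbonyl and its ethyl group take no part in the bond changes. The bookkeeping is that of a retro-Diels-Alder reaction: one ring goes in, and a diene and carbon dioxide come out, in one step.

Energies are electronic, at B3LYP-D3(BJ)/def2-SVP; the barrier is counted from the minimum at the reactant end of the path; each number in a solvent rests on single points at the gas-phase geometries and is set against the gas phase; 0.5 kcal/mol or less counts as about the same. The calculation finds a barrier of 38.5 kcal/mol in the gas phase for this step. For acetonitrile, the conductor-like model lowers the barrier by 0.6 kcal/mol; SMD lowers it by 0.5 kcal/mol: the second counts as about the same as in the gas phase. For toluene, the conductor-like model lowers the barrier by 0.3 kcal/mol; SMD lowers it by 0.1 kcal/mol: both count as about the same as in the gas phase. In the conductor-like model the barrier comes out about the same in acetonitrile and in toluene: 0.3 kcal/mol apart. By charge is meant the IAO charge. The labelled atoms are C1, C2, C4, C5, C6 and O9, the ring atoms as drawn; at them C5-C1 and C2-O9 break, C5-C6, C4-C2 and O9-C1 rise to double bonds, and C6-C4 drops to a single bond. At the transition state the labelled atoms bear 0.12 e more charge, signs aside, than at the reactant end of the path. Of every 100 of the 2,962 steps computed alike whose labelled atoms bear over 0.10 e more charge, signs aside, at the transition state, acetonitrile in the conductor-like model lowers the barrier in 71, leaves it about the same in 20 and raises it in 9: this step is one of the 71 with the lower barrier; in SMD acetonitrile leaves this step's barrier about the same.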